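Question: how high is the barrier for the addition of `C=CC(=O)OC` to `Brc1ccoc1`, and what does that number depend on?

Start from the structures as drawn. In `Br[c:4]1[cH:3][cH:7]o[cH:2]1` the ring oxygen sits between C2 and C7, and the bromine stands on C4, next to C2. In `COC(=O)[CH:8]=[CH2:9]` the ester group stands on C8, while C9 is a plain methylene end. The bonds C7-C9 and C2-C8 form. C3-C4 rises to a double bond. C7-C3, C4-C2 and C9-C8 each drop to a single bond. The reacting atoms make up a ring of six atoms at the transition state, which has the exo shape with the ester s-cis, and the product is `COC(=O)[C@@H]1C[C@H]2C=C(Br)[C@@H]1O2`.

The forecaster reasoned that the ester makes the alkene electron-poor and that the ring carbons beside the oxygen are the nucleophilic sites. The bromine was expected to pull electron density out of the diene and to raise the barrier slightly. The forecaster thought that the furan would give up its special ring stabilisation, so the energy release should stay under that of an open-chain diene. It reasoned that the oxygen bridge would limit the gain further.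

Now the convention: energies are given in electronic energy at ωB97M-V/def2-TZVP//B3LYP-D3(BJ)/def2-SVP in the gas phase, unless something else is named, and a barrier is counted from the separated molecules. For the saddle point the calculation finds an 18.0 kcal/mol barrier in electronic energy above the separated molecules at ωB97M-V/def2-TZVP//B3LYP-D3(BJ)/def2-SVP in the gas phase. The blind forecast of 21.5 kcal/mol for the barrier in electronic energy above the separated molecules at ωB97M-V/def2-TZVP//B3LYP-D3(BJ)/def2-SVP in the gas phase came out 3.5 kcal/mol too high. The product side lies at a -16.6 kcal/mol reaction energy in electronic energy between the separate, relaxed molecules of the two sides at ωB97M-V/def2-TZVP//B3LYP-D3(BJ)/def2-SVP in the gas phase. On that energy, the blind forecast of -11.5 kcal/mol for the reaction energy in electronic energy between the separate, relaxed molecules of the two sides at ωB97M-V/def2-TZVP//B3LYP-D3(BJ)/def2-SVP in the gas phase came out 5.1 kcal/mol too high.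

Next, the kind of energy. Zero-point energy is the vibrational energy that a molecule keeps even in its lowest vibrational state. With it included, the same saddle point stands at a 19.4 kcal/mol barrier in electronic energy with zero-point energy above the separated molecules at ωB97M-V/def2-TZVP//B3LYP-D3(BJ)/def2-SVP in the gas phase. The enthalpy count comes to an 18.7 kcal/mol barrier in enthalpy above the separated molecules at ωB97M-V/def2-TZVP//B3LYP-D3(BJ)/def2-SVP in the gas phase. In free energy the result is a 32.4 kcal/mol barrier in free energy (harmonic, 1 atm) above the separated molecules at ωB97M-V/def2-TZVP//B3LYP-D3(BJ)/def2-SVP in the gas phase. Treating the low modes differently leads to a 33.2 kcal/mol barrier in free energy (low modes after Grimme, 1 atm) above the separated molecules at ωB97M-V/def2-TZVP//B3LYP-D3(BJ)/def2-SVP in the gas phase. Changing the standard state of the harmonic value yields a 30.5 kcal/mol barrier in free energy (harmonic, 1 M) above the separated molecules at ωB97M-V/def2-TZVP//B3LYP-D3(BJ)/def2-SVP in the gas phase.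

Last, the starting point of the count. The two partners form a complex on their way to the saddle point, and this complex can serve as the zero. Counted from it, the computed value is a 23.0 kcal/mol barrier in electronic energy above the complex of the two partners at ωB97M-V/def2-TZVP//B3LYP-D3(BJ)/def2-SVP in the gas phase. In free energy from that same zero one obtains a 26.7 kcal/mol barrier in free energy (harmonic, 1 atm) above the complex of the two partners at ωB97M-V/def2-TZVP//B3LYP-D3(BJ)/def2-SVP in the gas phase.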